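What comes to mind on seeing `Oc1ccc2CC[C@H](NC[C:1]#[CH:5])c2c1.c1c(F)ccc(c1)C[N:2]=[N+:8]=[N-:3]>>[c:1]1([cH:5][n:2]([n:8][n:3]1)Cc1ccc(cc1)F)CN[C@@H]1c2c(ccc(O)c2)CC1`? The forecaster thought that neither partner was activated. It reasoned that the alkyl arm would perturb the alkyne only weakly. It reasoned that a methylene group would insulate the amine. The fluorobenzyl group was thought to alter the azide's electronics only slightly.

What does the drawing itself settle? The reaction is a cycloaddition of an azide to a terminal alkyne that gives the 1,4-triazole. C5 is the terminal alkyne carbon and bears hydrogen, while C1 bears the methylene arm. N2 carries the fluorobenzyl group, and N3 is the terminal azide nitrogen. The bonds C5-N2 and C1-N3 form. The product holds one new five-membered ring.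

How high should the climb be? The forecaster expected a barrier like that of a simple alkyl azide with a simple alkyl alkyne. It reasoned that dispersion between the large aromatic and bicyclic fragments would lower that figure somewhat. A weak contact between the partners might help a little further.

Which new bond should be the shorter one at the transition state? The forecaster reasoned that C5 was unhindered and could approach N2 closely. It reasoned, mistakenly, that N2 had the larger coefficient in the azide's low-lying acceptor orbital, when in fact the terminal nitrogen N3 does. The forecaster reasoned that C1 was more hindered by its substituent, so that its bond to N3 should be slightly longer. It expected only a small difference between the two.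

Now the energies. Coordinates and energies were computed with a neural network potential, OrbMol v2. The potential stands in for ωB97M-V in def2-TZVPD. Geometries and energies both carry a correction from a small network taught on like steps at the potential's target DFT level. Counting starts at the separated molecules, in gas-phase electronic energy. The reactants face a barrier that comes to 16.3 kcal/mol. The blind forecast of 18.0 kcal/mol for the barrier lies 1.7 kcal/mol over the calculated value. The path was followed from a single starting conformer.

What about the two sides of the step? The drawn reaction has an energy of reaction of -79.0 kcal/mol between the separated, relaxed molecules of the two sides.

Next come the bonds. Charges and Wiberg bond orders are those of GFN2-xTB. What do the new bonds show at the transition state? The computation yields a bond order of 0.24 for C5-N2 in the transition structure and a bond order of 0.28 for C1-N3. And the bonds of the alkyne and the azide? They stand at a bond order of 2.58 for C5-C1, a bond order of 1.48 for N2-N8 and a bond order of 2.03 for N8-N3.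

What are the new bonds like in the finished ring? The product has C5-N2 of length 1.35 Å at the path's product end and C1-N3 measuring 1.36 Å at the end of the path.

And their lengths at the transition state? The optimised structure shows a C5-N2 separation of 2.16 Å at the saddle point. The guess of 2.14 Å for C5-N2 is 0.02 Å shorter than the calculated value. C5-N2 in the transition structure, 2.16 Å, is longer than C1-N3, 2.11 Å. The blind guess of 2.22 Å for C1-N3 at the saddle is 0.11 Å longer than the calculated value.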